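`COC[N:3]=[N+:9]=[N-:2].Fc1c(F)c(F)c([C:7]#[CH:5])c(F)c1F`

The one place that changes in this series is the group on N3, the azide nitrogen that carries a carbon substituent. Four groups are tried there: methoxymethyl, vinyl, allyl and methyl. I read this the way I read any set of substrates: drawn structures at the start, numbers only when there is a question to put to them.

Here is the methoxymethyl member as drawn, with its reacting atoms labelled: `COC[N:3]=[N+:9]=[N-:2].Fc1c(F)c(F)c([C:7]#[CH:5])c(F)c1F>>COC[n:3]1[n:9][n:2][c:7](-c2c(F)c(F)c(F)c(F)c2F)[cH:5]1`. The other three differ only in what hangs on N3. The azides are `COCN=[N+]=[N-]`, `C=CN=[N+]=[N-]`, `C=CCN=[N+]=[N-]` and `CN=[N+]=[N-]`, in the same order as the groups named above. Their partner stays the same throughout: it is `C#Cc1c(F)c(F)c(F)c(F)c1F`, an alkyne with a hydrogen on one end and a pentafluorophenyl ring on the other.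

Reading the labels, C5 is the alkyne carbon that bears the hydrogen, and C7 is the one that bears the fluorinated ring. The azide is a chain of three nitrogens: N3 with its group, N9 in the middle with the formal plus charge, and N2 at the open end with the formal minus charge.

In all four members two bonds form, N3-C5 and N2-C7, and no bond breaks. The two ends of the azide close onto the two ends of the alkyne, so the product in every case carries a ring of five atoms: N3, N9, N2, C7 and C5. Every member is drawn with the same orientation. N3 goes to the carbon with the hydrogen, and N2 goes to the carbon with the aryl ring. The varied group therefore sits directly on one of the atoms that takes up a new bond, and it stays on N3 in the product, right beside C5 in the ring.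

As drawn, the four fall into two lots. In the methyl, allyl and methoxymethyl members, the atom joined to N3 is a saturated carbon. In the vinyl member, that atom is itself part of a carbon-carbon double bond, placed right against the azide chain. Within the saturated lot the groups still differ: methyl carries only hydrogens on that carbon, allyl has a double bond set right next to it, and methoxymethyl has an oxygen attached to it.

That gives me a few things to ask. How high is the barrier for each group? Does the vinyl group stand apart from the other three, or do all four land together? And what else shifts from group to group along with the barrier?

A word on the ground rules: what follows is electronic energy at ωB97M-V/def2-TZVP on geometries from B3LYP-D3(BJ)/def2-SVP in the gas phase, with each barrier counted from the separated molecules, wherever nothing else is named. The four azides line up in rising order of the barrier in electronic energy above the separated molecules at ωB97M-V/def2-TZVP//B3LYP-D3(BJ)/def2-SVP in the gas phase: the allyl member, 18.3 kcal/mol, and the methoxymethyl member, 18.5 kcal/mol, and the methyl member, 18.7 kcal/mol, about the same; the vinyl member, 20.3 kcal/mol. Across the series the calculation finds a range of 2.0 kcal/mol between the lowest and the highest value of the barrier in electronic energy above the separated molecules at ωB97M-V/def2-TZVP//B3LYP-D3(BJ)/def2-SVP in the gas phase in the series.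

The next thing I check on any substrate set is the overall energy of making the ring. Where does each group land on the reaction energy? In rising order of the reaction energy in electronic energy between the separate, relaxed molecules of the two sides at ωB97M-V/def2-TZVP//B3LYP-D3(BJ)/def2-SVP in the gas phase: the methyl member, -75.7 kcal/mol, and the allyl member, -75.5 kcal/mol, and the methoxymethyl member, -74.7 kcal/mol, about the same; the vinyl member, -72.3 kcal/mol.

Now the saddle point itself, the structure at the top of the climb. For reading it, the charges are IAO charges and the bond orders are of Wiberg's kind, in the IAO basis, at B3LYP-D3(BJ)/def2-SVP. How far along the road to product is the system at that point? The transition state is early in all four members. Put in terms of bond order, the two forming bonds have made 23% of their change in bond order on average at the transition state of the methoxymethyl member, and the two forming bonds have made 23% of their change in bond order on average at the transition state of the vinyl member. For the remaining two groups, the two forming bonds have made 22% of their change in bond order on average at the transition state of the allyl member, and the two forming bonds have made 22% of their change in bond order on average at the transition state of the methyl member.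

Next comes a plain length, the one a chemist can picture: how close has C7 come to N2 at the saddle point? In rising order of the length of N2-C7 at the transition state: the vinyl member, 2.26 Å; the methoxymethyl member, 2.31 Å, and the methyl member, 2.31 Å, and the allyl member, 2.32 Å, about the same. And what about the other new bond, the one at the nitrogen that bears the group? In the vinyl member, N3-C5 at the transition state of the vinyl member, 2.11 Å, is shorter than N2-C7, 2.26 Å. The saturated lot shows an N3-C5 distance of 2.06 Å at the transition state of the methoxymethyl member, an N3-C5 distance of 2.06 Å at the transition state of the allyl member and an N3-C5 distance of 2.08 Å at the transition state of the methyl member.

How evenly do the two new bonds share the work in each member? The optimised structures carry a synchronicity of 0.83 at the transition state of the methoxymethyl member and a synchronicity of 0.83 at the transition state of the allyl member. Beside these stand a synchronicity of 0.85 at the transition state of the methyl member and a synchronicity of 0.90 at the transition state of the vinyl member. The vinyl member has a fact of its own here: N3-C5 and N2-C7 are about equally far along at the transition state of the vinyl member.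

One quantity remains: the charge on N3, the atom that carries the varied group. What does each group leave on that nitrogen at the saddle point? In rising order of the charge on N3 at the transition state: the methoxymethyl member, -0.21 e; the allyl member, -0.18 e, and the methyl member, -0.18 e, about the same; the vinyl member, -0.15 e.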